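`Fc1ccc([C@@H:5]2[CH2:8][C:6](C(F)(F)F)=[N:4]2)cc1>>Fc1ccc(/[CH:5]=[N:4]/[C:6](C(F)(F)F)=[CH2:8])cc1`

`CCC(=O)[C@H:5]1[CH2:8][C:6](C(F)(F)F)=[N:4]1>>CCC(=O)/[CH:5]=[N:4]/[C:6](C(F)(F)F)=[CH2:8]`

Read from left to right, both reactions drawn here are of one class: each is a four-electron ring opening of a 1-azetine.

One group is swapped between the two structures: the 4-fluorophenyl member carries a benzene ring with fluorine at the position opposite its point of attachment, and the propanoyl member carries a three-carbon ketone chain joined through its carbonyl carbon. That group sits on C5, and everything else in the two starting materials is drawn alike. Each starting material is a four-membered ring holding one nitrogen and three carbons. Going round the ring, N4 is double-bonded to C6, C6 is bonded to C8, C8 to C5, and C5 back to N4. C6 bears a trifluoromethyl group, C8 is a plain methylene, and C5 bears one hydrogen as well as the changed group. In both reactions C8-C5 breaks, and no new bond joins atoms that were apart. The other ring bonds change their drawn order: N4-C5 rises to a double bond, C8-C6 rises to a double bond, and C6-N4 drops to a single bond. C5 is an atom of the breaking bond, and the changed group stands directly on it. Each product is an open chain running C5, N4, C6, C8, with two double bonds at its ends and a single bond between them. C8 ends as a terminal methylene, C6 keeps the trifluoromethyl group, and C5 keeps its hydrogen and the 4-fluorophenyl ring or the propanoyl group. In the propanoyl member the carbonyl group stays untouched and stands right beside the new N4-C5 double bond.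

Two barriers that lie 1.0 kcal/mol or less apart count as too close to call; the barriers are given in electronic energy, all of them at B3LYP-D3(BJ)/def2-SVP; the geometries come from the gas phase for both media; a barrier means, for both members, the height above the reactant at its lowest located minimum.

The barriers in the gas phase are 25.4 kcal/mol for the 4-fluorophenyl member and 31.7 kcal/mol for the propanoyl member: the 4-fluorophenyl member has the lower barrier, by 6.3 kcal/mol.

In a conductor-like polarizable continuum model of acetonitrile the calculation gives 25.5 kcal/mol for the 4-fluorophenyl member and 31.5 kcal/mol for the propanoyl member; the 4-fluorophenyl member's is the lower by 6.0 kcal/mol.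

Between the gas phase and the conductor-like model of acetonitrile the two barriers move by +0.1 kcal/mol (the 4-fluorophenyl member) and -0.2 kcal/mol (the propanoyl member): the gap (the propanoyl member's barrier less the 4-fluorophenyl member's) goes from +6.3 kcal/mol to +6.0 kcal/mol and so moves by 0.3 kcal/mol.

Across 399 counted pairs of 336 reactions in this class, a barrier's move has a median size of 0.4 kcal/mol, a gap's move one of 0.4 kcal/mol, and eight of ten gaps move by no more than 0.9 kcal/mol; among the 266 pairs with a called gap in the gas phase the order is the same in the conductor-like model of acetonitrile for 248, the other way round for none and too close to call for 18; the count takes in this pair too.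

Where a further pair of the class comes in, the gap in the conductor-like model of acetonitrile is usually found within 0.9 kcal/mol of the gap in the gas phase; a barrier's own median move, 0.4 kcal/mol, does not exceed a gap's 0.4 kcal/mol; none of these numbers says how accurate the continuum model is.

With 0.3 kcal/mol, the move of this pair's gap lies within the allowance of 0.9 kcal/mol; the pair's order holds: the 4-fluorophenyl member has the lower barrier in the gas phase and in the conductor-like model of acetonitrile.

How often such an estimate holds was counted on some computed cases of the class; for further cases it may hold less often.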